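Notes to self: one saddle point, several barriers. Two bonds change in `CC[S-:3].C#CC[N+:6](C)(C)[CH3:9]>>CC[S:3][CH3:9].C#CC[N:6](C)C`: S3-C9 forms and C9-N6 breaks. Reading the structures, S3 is the sulfur of the ethyl anion partner and carries the minus charge as drawn. N6 carries the plus charge and holds four carbons: three methyl carbons, C9 among them, and the methylene of the chain that ends in the alkyne. On the right both charges are gone. S3 is now a neutral sulfide sulfur bonded to the ethyl group and to C9, and N6 is a neutral amine nitrogen with three carbons. The ethyl group and the alkyne stay untouched as drawn.

The step drawn here, read from left to right, is a bimolecular nucleophilic substitution at an onium salt by an anion.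

S3-C9 and C9-N6 change at one saddle point, and what I want pinned down is the barrier that belongs to it. How high is it? From which zero is it counted? How far does the figure move when the method changes on the same geometries?

Here the level is ωB97M-V/def2-TZVP//B3LYP-D3(BJ)/ma-def2-SVP (with p functions on hydrogen) in a conductor-like polarizable continuum model of acetonitrile, energies are told in electronic energy and a barrier is measured from the separated molecules, save where something else is named; the geometries were optimised in that medium too. The climb comes to a barrier of 18.8 kcal/mol in electronic energy above the separated molecules at ωB97M-V/def2-TZVP//B3LYP-D3(BJ)/ma-def2-SVP (with p functions on hydrogen) in a conductor-like polarizable continuum model of acetonitrile. The two partners also meet in a complex at the reactant end of the path, and that minimum is a starting point of its own. From that complex the calculation gives a barrier of 27.0 kcal/mol in electronic energy above the complex of the two partners at ωB97M-V/def2-TZVP//B3LYP-D3(BJ)/ma-def2-SVP (with p functions on hydrogen) in a conductor-like polarizable continuum model of acetonitrile.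

How far apart do the two zeros lie? Counted from the complex of the two partners the barrier in electronic energy at B3LYP-D3(BJ)/ma-def2-SVP (with p functions on hydrogen) in a conductor-like polarizable continuum model of acetonitrile is 7.3 kcal/mol higher than counted from the separated molecules. One caution: in a basis of this size each partner borrows the other's basis functions once the two are close, which lowers the complex and the transition state by a few kcal/mol against the separated molecules (basis-set superposition).

Next comes the method, with the structures held fixed. How does the count respond? Level after level on the same structures (the saddle point and the minima on both sides, from B3LYP-D3(BJ)/ma-def2-SVP (with p functions on hydrogen)), the barrier in electronic energy above the separated molecules in a conductor-like polarizable continuum model of acetonitrile reads 16.2 kcal/mol at B3LYP-D3(BJ)/ma-def2-SVP (with p functions on hydrogen), 13.3 kcal/mol at B3LYP-D3(BJ)/def2-TZVP, 19.8 kcal/mol at ωB97X-D/def2-TZVP and 18.8 kcal/mol at ωB97M-V/def2-TZVP.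

Last, where does the step lead? The path ends with a reaction energy that comes to -8.7 kcal/mol in electronic energy between the minima at the two ends of the path at B3LYP-D3(BJ)/ma-def2-SVP (with p functions on hydrogen) in a conductor-like polarizable continuum model of acetonitrile. The step shows a reaction energy that comes to -12.5 kcal/mol in electronic energy between the minima at the two ends of the path at ωB97M-V/def2-TZVP//B3LYP-D3(BJ)/ma-def2-SVP (with p functions on hydrogen) in a conductor-like polarizable continuum model of acetonitrile.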